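One reactant, `CO[CH:8]([NH2:9])[CH2:3]O`, has a carbon C8 that bears a methoxy group, the amino nitrogen N9 with its hydrogen H9, and the hydroxymethyl carbon C3. The other reactant, `[NH:6]=[CH2:5]`, is a bare imine of carbon C5 and nitrogen N6. The products are `[H]/[N:9]=[CH:8]\OC` and `O[CH2:3][CH2:5][NH2:6]`.

Which bonds have to change? C3-C8 breaks and C3-C5 forms, so the hydroxymethyl group passes from one molecule to the other. H9-N9 breaks and N6-H9 forms, so the hydrogen crosses between the two nitrogens. C8-N9 rises to a double bond, and C5-N6 drops to a single bond. The reacting atoms close a ring of six at the transition state.

What would one expect from the structures alone? The forecaster reasoned that moving the hydrogen should be cheap. It reasoned that N9 would push harder toward C8 once H9 had started to leave, and that this push should loosen C3-C8. The forecaster therefore expected H9-N9 to change before N6-H9, and it expected the hydrogen to be across before the carbon exchange. The path would then divide into a hydrogen stage and a carbon stage around one saddle. The forecaster thought the carbon exchange would be the costly part, since C3 should find support only in its neighbouring hydroxyl group. With that cost coming at the end, the transition state should lie late. The barrier was expected to be that of an alkyl transfer in a cyclic arrangement.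

Two conventions are needed to follow the path. For the energies, what follows is electronic energy at B3LYP-D3(BJ)/def2-SVP in the gas phase wherever nothing else is named, with each barrier counted from the complex of the two partners. For the bonds, charges are IAO charges and bond orders are Wiberg bond orders in the IAO basis.

Where do the four bonds stand on the reactant side of the stretch? The thing to look at is the carbon C3 between its old and its new partner, and H9 between the nitrogens: 26% into the stretch of the path in which the bonds change, the electronic energy at B3LYP-D3(BJ)/def2-SVP in the gas phase stands at 36.6 kcal/mol above the complex of the two partners; C3-C5 is 2.68 Å long (bond order 0.02), N6-H9 is 1.84 Å long (0.08), C3-C8 is 1.80 Å long (0.84), H9-N9 is 1.02 Å long (0.83).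

Where does the top of the path lie? In the calculation, the transition state lies at 63% of the stretch of the path in which the bonds change. On that position, the blind forecast that the transition state would be late does not hold: judged by how far the bond changes have come, the transition state is central.

How high is the top? The path's own level puts there a barrier of 69.0 kcal/mol in electronic energy above the complex of the two partners at B3LYP-D3(BJ)/def2-SVP in the gas phase. A second energy on the same geometry comes out as a barrier of 76.3 kcal/mol in electronic energy above the complex of the two partners at ωB97M-V/def2-TZVP//B3LYP-D3(BJ)/def2-SVP in the gas phase. As for the height, the blind forecast of 45.0 kcal/mol for the barrier in electronic energy above the complex of the two partners at B3LYP-D3(BJ)/def2-SVP in the gas phase came out 24.0 kcal/mol too low.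

What does the ring look like beyond the top? Here the same four bonds are read again, with attention to which nitrogen now keeps H9 and which carbon keeps C3: 75% into the stretch of the path in which the bonds change, the electronic energy at B3LYP-D3(BJ)/def2-SVP in the gas phase stands at 50.8 kcal/mol above the complex of the two partners; C3-C5 is 2.18 Å long (bond order 0.66), N6-H9 is 1.05 Å long (0.73), C3-C8 is 2.53 Å long (0.06), H9-N9 is 1.57 Å long (0.18).

Do the two bonds to hydrogen change one after the other? The midpoints speak to this: H9-N9 is half changed at 67% of the stretch of the path in which the bonds change, and N6-H9 is half changed at 67% of that stretch. The blind forecast that H9-N9 would change before N6-H9 along the path does not hold: along the path H9-N9 and N6-H9 change together.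

Does the path divide into parts? Regarding its shape, the forecast that the path would run in two stages does not hold: the path runs in one stage.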